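`CC[C+]([CH:6]=[CH2:2])[C:7](c1ccccc1)=[CH2:8]`

A: At the reactant end of the path sits an open-chain cation. Its formal charge stands on a central carbon with three substituents: an ethyl group and two unsaturated arms.

B: Spell out the arms.

A: One arm is a vinyl group: C6 is bonded to the cationic centre, and C2 is its terminal methylene carbon. In the other arm, C7 bears the phenyl group and is doubly bonded to C8, a second terminal methylene carbon. The step as drawn is `CC[C+]([CH:6]=[CH2:2])[C:7](c1ccccc1)=[CH2:8]>>CCC1=[C:7](c2ccccc2)[CH2:8][CH2:2][CH+:6]1`.

B: Then read the right-hand side. C2 and C8 are joined there.

A: Yes, C2-C8 forms. The product as drawn holds a five-membered ring. C2-C6 drops to a single bond. C7-C8 drops to a single bond.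

B: The charge has moved as well, on the drawing.

A: It has: the formal charge now stands on C6, and C7 is doubly bonded to the ring carbon that carries the ethyl group. The phenyl group stays on C7.

B: Give the step its name, and fix the terms for the numbers.

A: The step drawn here, read from left to right, is a 4 pi electrocyclic ring closure of a pentadienyl cation. Unless something else is named, an energy here is an electronic energy at B3LYP-D3(BJ)/def2-SVP in the gas phase, and a barrier is counted from the minimum at the reactant end of the path. Also, by bond order is meant the Wiberg bond order in the IAO basis.

B: Take C2 and C8. How long is C2-C8 at the start of the stretch in which the bonds change?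

A: 1% into the stretch of the path in which the bonds change, the electronic energy at B3LYP-D3(BJ)/def2-SVP in the gas phase stands at 1.8 kcal/mol above the minimum at the reactant end of the path; C2-C8 is 2.76 Å long (bond order 0.14).

B: Where does the transition state lie?

A: The transition state comes at 33% of the stretch of the path in which the bonds change.

B: How far has the bond change come there?

A: Judged by how far the bond change has come at the transition state, 24% (under 40% early, over 60% late), the transition state is early; the per cent of the stretch says where it lies on the way, which is another measure.

B: How high is the transition state?

A: The calculation gives a 3.8 kcal/mol barrier in electronic energy above the minimum at the reactant end of the path at B3LYP-D3(BJ)/def2-SVP in the gas phase. Beside it stands a 4.1 kcal/mol barrier in electronic energy above the minimum at the reactant end of the path at ωB97M-V/def2-TZVP//B3LYP-D3(BJ)/def2-SVP in the gas phase.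

B: Give me the shape of the path.

A: The path has a single stage.

B: How long is C2-C8 at the middle of the stretch?

A: 50% into the stretch of the path in which the bonds change, the electronic energy at B3LYP-D3(BJ)/def2-SVP in the gas phase stands at 1.8 kcal/mol above the minimum at the reactant end of the path; C2-C8 is 2.19 Å long (bond order 0.49). At 50% of that stretch the path is not yet at its end: the energy there lies 35.3 kcal/mol above the minimum at the product end of the path. The step comes with a reaction energy of -33.5 kcal/mol in electronic energy between the minima at the two ends of the path at B3LYP-D3(BJ)/def2-SVP in the gas phase.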